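A: Take the step as drawn: `C[Se@:9]([CH2:1][C:8](c1ccco1)=[CH2:4])=[O:3]>>C[Se:9][O:3][CH2:4][C:8](c1ccco1)=[CH2:1]`. Se9 carries a methyl group, O3 and C1. C1 is a methylene joined to C8, C8 bears a furan ring, and C4 is the methylene end of the double bond at C8.

B: And on the right-hand side?

A: O3 stands between Se9 and C4, and C1 is the methylene end of the new double bond. Se9 keeps its methyl group and O3. Neither side carries a formal charge.

B: So what must change?

A: C4-O3 forms and C1-Se9 breaks. C8-C1 rises to a double bond, C4-C8 drops to a single bond, and Se9-O3 drops to a single bond.

B: How many atoms make up the ring?

A: Five at the transition state: Se9, O3, C4, C8 and C1.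

A: The step drawn here, read from left to right, is a [2,3]-sigmatropic rearrangement of an allylic sulfoxide or selenoxide (the Mislow-Evans type).

B: What would someone foresee with only the drawings in hand?

A: The forecaster reasoned that the weak and highly polarized selenium-oxygen bond would make O3 a strong nucleophile toward C4. It reasoned that the carbon-selenium bond being cleaved would be long and weak. The forecaster expected the new carbon-oxygen bond to be strong. It expected these factors to flatten the barrier and to make the forward direction strongly downhill.

B: How high is the climb, then?

A: Unless something else is named, an energy here is an electronic energy at ωB97M-V/def2-TZVP on geometries from B3LYP-D3(BJ)/def2-SVP in the gas phase and a barrier is counted from the reactant at its lowest located minimum. For this saddle point the calculation gives a barrier that comes to 16.2 kcal/mol in electronic energy above the reactant at its lowest located minimum at ωB97M-V/def2-TZVP//B3LYP-D3(BJ)/def2-SVP in the gas phase. The blind forecast of 13.0 kcal/mol for the barrier in electronic energy above the reactant at its lowest located minimum at ωB97M-V/def2-TZVP//B3LYP-D3(BJ)/def2-SVP in the gas phase came out 3.2 kcal/mol too low.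

B: What do other levels give on the same structures?

A: With the saddle point and the minima on both sides kept as optimised at B3LYP-D3(BJ)/def2-SVP, the barrier in electronic energy above the reactant at its lowest located minimum in the gas phase comes to 9.2 kcal/mol at B3LYP-D3(BJ)/def2-SVP, 11.9 kcal/mol at B3LYP-D3(BJ)/def2-TZVP, 13.1 kcal/mol at M06-2X/6-31G(d), 13.9 kcal/mol at PBE0-D3(BJ)/def2-TZVP and 16.2 kcal/mol at ωB97M-V/def2-TZVP.

B: And set against the level of the geometries?

A: Taking them in turn, with B3LYP-D3(BJ)/def2-SVP as the reference, B3LYP-D3(BJ)/def2-TZVP//B3LYP-D3(BJ)/def2-SVP gives a barrier, counted from the reactant at its lowest located minimum, that is 2.7 kcal/mol higher, in electronic energy in the gas phase. Then, with B3LYP-D3(BJ)/def2-SVP as the reference, M06-2X/6-31G(d)//B3LYP-D3(BJ)/def2-SVP gives a barrier, counted from the reactant at its lowest located minimum, that is 3.9 kcal/mol higher, in electronic energy in the gas phase. Finally, with B3LYP-D3(BJ)/def2-SVP as the reference, PBE0-D3(BJ)/def2-TZVP//B3LYP-D3(BJ)/def2-SVP gives a barrier, counted from the reactant at its lowest located minimum, that is 4.7 kcal/mol higher, in electronic energy in the gas phase.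

B: Where does the step lead?

A: The path ends with a reaction energy of -15.8 kcal/mol in electronic energy between the minima at the two ends of the path at ωB97M-V/def2-TZVP//B3LYP-D3(BJ)/def2-SVP in the gas phase. The step also carries a reaction energy of -19.6 kcal/mol in electronic energy between the minima at the two ends of the path at B3LYP-D3(BJ)/def2-SVP in the gas phase. The step then has a reaction energy of -15.8 kcal/mol in electronic energy between the reactant and the product, each at its lowest located minimum at ωB97M-V/def2-TZVP//B3LYP-D3(BJ)/def2-SVP in the gas phase. As to that energy, the blind forecast of -20.0 kcal/mol for the reaction energy in electronic energy between the reactant and the product, each at its lowest located minimum at ωB97M-V/def2-TZVP//B3LYP-D3(BJ)/def2-SVP in the gas phase came out 4.2 kcal/mol too low.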